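In `C=CC[N:6]=[N+:8]=[N-:2].C[C:4]#[C:9]c1ncco1>>C=CC[n:6]1[n:8][n:2][c:9](-c2ncco2)[c:4]1C`, an allyl group sits on N6, a methyl group on C4 and an oxazole ring on C9.

The step drawn here, read from left to right, is a 1,3-dipolar cycloaddition of an azide to an alkyne.

What is each molecule? `C=CC[N:6]=[N+:8]=[N-:2]` is allyl azide, a chain of three nitrogens: N6 at the carbon end, N8 in the middle with a formal positive charge, and N2 at the free end with a formal negative charge. `C[C:4]#[C:9]c1ncco1` is an internal alkyne with its triple bond between C4 and C9. Its oxazole is a five-membered ring holding one oxygen and one nitrogen, and the ring carbon between these two is the one joined to C9.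

Which bonds change? Two bonds form, N6-C4 and N2-C9, and each joins an end of the azide chain to an alkyne carbon. C4-C9, triple in the alkyne, is a ring bond in the product.

What is new in `C=CC[n:6]1[n:8][n:2][c:9](-c2ncco2)[c:4]1C`? It has a five-membered triazole ring of N6, N8, N2, C9 and C4, and each of its carbons C4 and C9 now bears a ring nitrogen as well as its substituent.

Barriers from the complex of the two partners, in electronic energy, in the gas phase, on geometries optimised at B3LYP-D3(BJ)/def2-SVP.

This step's barrier is 20.2 kcal/mol at B3LYP-D3(BJ)/def2-SVP and 22.2 kcal/mol at B3LYP-D3(BJ)/def2-TZVP: it moves by +2.0 kcal/mol. The moves of 93 steps computed alike in its class have the median +1.9 kcal/mol; eight of ten are found in the span from +1.3 kcal/mol to +2.4 kcal/mol: this step lies inside that span. Take the barrier at B3LYP-D3(BJ)/def2-SVP of a next step computed alike and add the median of its class; the barrier at B3LYP-D3(BJ)/def2-TZVP should lie within 0.6 kcal/mol of that: in eight of ten cases or more a counted step stayed within the allowance. Left as it stands, this step's 20.2 kcal/mol at B3LYP-D3(BJ)/def2-SVP lies 2.0 kcal/mol from its barrier at B3LYP-D3(BJ)/def2-TZVP; with the median added the sum reads 22.1 kcal/mol and misses by 0.1 kcal/mol: within the allowance. The 93 steps counted include this step.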